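A boron atom carrying two ring oxygens and an allyl group meets an aldehyde carrying a vinyl group: `C1CO[B:7]([CH2:6][CH:4]=[CH2:8])O1.C=C[CH:1]=[O:2]>>C=C[C@@H:1]([CH2:8][CH:4]=[CH2:6])[O:2][B:7]1OCCO1`. As drawn, from left to right, this step is an allylboration of an aldehyde.

In `C1CO[B:7]([CH2:6][CH:4]=[CH2:8])O1`, B7 belongs to a five-membered ring of boron, two oxygen atoms and two methylene carbons, and its third substituent is the allyl chain. C6 is the methylene carbon bonded to B7, C4 is the methine carbon next to it, and C8 is the terminal methylene carbon, joined to C4 by the double bond. B7 carries no formal charge. In `C=C[CH:1]=[O:2]`, C1 is the carbonyl carbon, doubly bonded to O2. C1 also bears one hydrogen and the vinyl group, whose carbons carry no label and stay outside the list of bonds that change.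

Two bonds form and one breaks. The terminal allyl carbon attacks the carbonyl carbon, and C8-C1 forms. The carbonyl oxygen binds boron, and B7-O2 forms. C6-B7 breaks. In the same step, C4-C6 rises to a double bond, C8-C4 drops to a single bond, and O2-C1 drops to a single bond. At the saddle point, the reacting atoms C1, O2, B7, C6, C4 and C8 form a ring of six atoms, in the shape of a boat.

The product is `C=C[C@@H:1]([CH2:8][CH:4]=[CH2:6])[O:2][B:7]1OCCO1`. Its new stereocentre, C1, bears O2, C8, the vinyl group and one hydrogen, while B7 now bears O2 in place of C6, and its five-membered ring remains intact.

Electronic energies in the gas phase, barriers from the separated molecules; both levels on geometries from B3LYP-D3(BJ)/def2-SVP. The barrier of this step: 7.4 kcal/mol at B3LYP-D3(BJ)/def2-SVP; 15.0 kcal/mol at ωB97M-V/def2-TZVP; the move, +7.6 kcal/mol. Its class, 70 steps computed alike, has a median of +7.0 kcal/mol for that change, with eight of ten from +5.5 kcal/mol to +8.9 kcal/mol: this step lies inside that span. What to allow for on a next step of this class computed alike: 1.9 kcal/mol around the barrier at B3LYP-D3(BJ)/def2-SVP with the class's median added, as in eight of ten or more of these steps. This step's own sum, 14.4 kcal/mol, misses its barrier at ωB97M-V/def2-TZVP by 0.6 kcal/mol: within the allowance; without the median added the miss is 7.6 kcal/mol; this step is one of the 70 steps counted.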